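Nothing is taken on trust here, and the drawings come before any claim. `C[N:9]=[CH2:5].N/[CH:2]=[CH:6]\[CH3:4]>>C[NH:9][CH2:5][CH:2](N)[CH:6]=[CH2:4]` is the first reaction, and `N[CH:3]=[O:8].N/[CH:13]=[CH:7]\N>>N[C@H:3]1[O:8][C@H:13](N)[CH:7]1N` is the second reaction. How far apart do the barrier of the hydrogen-carrying addition of an enamine to an imine and the barrier of the four-ring closure between formamide and a diaminoethene lie in electronic energy, how far apart in free energy, and which of the two ends the higher?

I start with the first reaction and check every atom against its drawing. One molecule is the imine `C[N:9]=[CH2:5]`. N9 bears a methyl group and is joined by a double bond to C5, a methylene end with two hydrogens. The other molecule is the enamine `N/[CH:2]=[CH:6]\[CH3:4]`. C2 bears an amino group and one hydrogen and is joined by a double bond to C6. C6 bears one hydrogen and the methyl carbon C4, and H4 is one of the three hydrogens on C4. The amino group and the methyl group are drawn on the same side of the double bond. What changes can be ticked off bond by bond. C5-C2 forms, N9-H4 forms, and C4-H4 breaks. Two bonds form and one breaks. C2-C6 drops to a single bond, C4-C6 rises to a double bond, and C5-N9 drops to a single bond. The reacting atoms H4, C4, C6, C2, C5 and N9 form a ring of six atoms at the saddle point. The product `C[NH:9][CH2:5][CH:2](N)[CH:6]=[CH2:4]` is an open chain. N9 now carries the methyl group, the former H4 and C5 and is a secondary amine nitrogen. C5 is a saturated methylene between N9 and C2, and C2 keeps its amino group. C6 and C4 make up a vinyl end that was absent at the start.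

Now the second reaction, checked the same way. One molecule is formamide, `N[CH:3]=[O:8]`: C3 bears an amino group and one hydrogen and is joined by a double bond to O8. The other is a diaminoethene, `N/[CH:13]=[CH:7]\N`: C13 and C7 are joined by a double bond, and each bears an amino group and one hydrogen, the two amino groups drawn on the same side. C3-C7 forms and O8-C13 forms. Two bonds form, and the drawing has none that breaks. C7-C13 drops to a single bond, and C3-O8 drops to a single bond. The reacting atoms C3, O8, C13 and C7 form a ring of four atoms at the saddle point. The product `N[C@H:3]1[O:8][C@H:13](N)[CH:7]1N` is a ring of four atoms, one oxygen and three carbons. Each ring carbon carries an amino group and one hydrogen. Every hydrogen sits at the end on the atom on which it sat at the start.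

Going by the drawings alone, the two are alike in several points. Each brings a carbon-heteroatom double bond to an alkene that bears an amino group. Each joins the carbon of that double bond to an alkene carbon, and in each both double bonds of the starting molecules end as single bonds. They part in several points too. The heteroatom is nitrogen in the imine and oxygen in formamide. The imine carbon bears two hydrogens, the formamide carbon an amino group and one hydrogen. The alkene has one amino group and a methyl group in the one case, two amino groups in the other. The heteroatom takes a hydrogen in the one case and an alkene carbon in the other. A new double bond appears in the open-chain product, and the ring product has none. The saddle-point ring has six atoms in the one case and four in the other.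

Read off the two drawings, in the first reaction a hydrogen is among the atoms whose bonds form or break, in the second reaction none is; both start from two molecules and end as one. Each barrier is counted from the separated molecules; all stand at ωB97M-V/def2-TZVP on geometries from B3LYP-D3(BJ)/def2-SVP in the gas phase. A frequency calculation at B3LYP-D3(BJ)/def2-SVP gives the zero-point and thermal terms; the temperature is 298.15 K. The barrier of the first reaction, kind by kind, in kcal/mol: 35.6 (electronic energy), 35.1 (with zero-point energy), 34.1 (enthalpy), 47.8 (free energy, harmonic, 1 atm), 45.9 (free energy, low modes after Grimme, 1 M). The barrier of the second reaction, kind by kind, in kcal/mol: 36.4 (electronic energy), 38.7 (with zero-point energy), 37.2 (enthalpy), 51.7 (free energy, harmonic, 1 atm), 49.7 (free energy, low modes after Grimme, 1 M). From 1 atm to 1 M both free-energy barriers fall by 1.9 kcal/mol at 298.15 K (RT ln 24.46): in each reaction two molecules become one saddle point. Apart from the standard state, the last step moves the first reaction's barrier by 0.0 and the second's by -0.1 kcal/mol: the low modes' treatment after Grimme.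

With the hydrogen-carrying addition and the four-ring closure side by side, the calculation finds that the two barriers, within 1.0 kcal/mol of each other in electronic energy, lie 3.8 kcal/mol apart in free energy (low modes after Grimme, 1 M), the second reaction's the higher. For the addition in which H4 goes from C4 to N9, -0.5 kcal/mol is the first reaction's zero-point step; the 138 reactions from two molecules, where a hydrogen goes from carbon to nitrogen, have a median of -0.6, with the first tenth at -1.5 and the last at +0.2 kcal/mol: it lies between the two tenths. On the side of the ring closure through C3, O8, C13 and C7, among the 346 reactions from two molecules with no hydrogen among the atoms whose bonds form or break, whose changing bonds close a ring of four, the zero-point step has a median of +1.3 and its first and last tenth at +0.5 and +2.3 kcal/mol: the second reaction's, +2.3 kcal/mol, lies just at the last of these two tenths. Hydrogen moves in one drawing and stays on its atom in the other, and adding zero-point energy moves the first reaction's barrier by -0.5 and the second reaction's by +2.3 kcal/mol: the first reaction's step is the lower by 2.8 kcal/mol. Counting the bonds to hydrogen off the drawings gives twelve for the imine with the enamine and nine for formamide with the diaminoethene; the first reaction has twelve modes above 2,500 cm-1 in the two separate molecules and eleven at the saddle point; the second has nine and nine; in both the first count equals the number of bonds to hydrogen atoms; C4-H4, the one bond to hydrogen that breaks in the first reaction, stands beside one such mode that is missing at its saddle point; the second reaction has no bond to hydrogen that breaks and keeps every such mode. With C4-H4 the bond that breaks and N9-H4 the bond that forms, the modes above 2,500 cm-1 move the first reaction's barrier by -3.8 and the second's by -0.7 kcal/mol: the first reaction's part is the lower by 3.1 kcal/mol; all other modes together move the first's by +3.3 and the second's by +3.0 kcal/mol. Within the hydrogen-carrying addition itself, what the modes above 2,500 cm-1 take in the first reaction, all other modes together about give back. Imine addition and formamide ring closure stand side by side to the end: in this pair, as in 72 of 100 of its kind, the lower zero-point step is that of the reaction with a hydrogen among the atoms whose bonds form or break.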